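`C[CH:8]1[CH2:4][O:9][CH2:1]1`

The ring in which the bonds change at the saddle point holds four atoms: C8, C4, O9 and C1, taken in that order around it. The drawn reactant `C[CH:8]1[CH2:4][O:9][CH2:1]1` has these same atoms as its ring, with a methyl group on C8 and with O9 bonded to the two methylene carbons C4 and C1. Two ring bonds break, C8-C1 and C4-O9. Of the other two, C8-C4 rises to a double bond and O9-C1 rises to a double bond. The products are `C=CC`, which carries the methyl group, and `C=O`.

The saddle point and the minima on both sides of it were optimised at B3LYP-D3(BJ)/def2-SVP, in the gas phase. The levels B3LYP/def2-SVP and M06-2X/def2-TZVP enter as single points on those structures. How high is the barrier of this step? How far does that number differ from one level to another? And what separates the two ends of the path in energy?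

Barriers are counted from the minimum at the reactant end of the path; unless something else is named they are given in electronic energy, in the gas phase, at B3LYP-D3(BJ)/def2-SVP. Two shifts come before any barrier. The first concerns the dispersion term in the level of the structures. At B3LYP-D3(BJ)/def2-SVP, in electronic energy, the D3(BJ) dispersion term moves the barrier, counted from the minimum at the reactant end of the path, by 0.5 kcal/mol, which counts as about the same. The second concerns the remaining level, whose name differs in both its parts, functional and basis set. Going from B3LYP-D3(BJ)/def2-SVP to M06-2X/def2-TZVP//B3LYP-D3(BJ)/def2-SVP, in electronic energy in the gas phase, raises the barrier, counted from the minimum at the reactant end of the path, by 3.1 kcal/mol.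

Now the barriers themselves, in the same order of levels. For the step from `CC1COC1` to its two products, keeping the structures of the saddle point and of the minima on both sides as B3LYP-D3(BJ)/def2-SVP gave them, the barrier in electronic energy above the minimum at the reactant end of the path in the gas phase is 68.5 kcal/mol at B3LYP-D3(BJ)/def2-SVP, 68.9 kcal/mol at B3LYP/def2-SVP and 71.5 kcal/mol at M06-2X/def2-TZVP.

The last question concerns the two ends of the path. The step from the reactant to the pair of products carries a 6.6 kcal/mol reaction energy in electronic energy between the minima at the two ends of the path at B3LYP-D3(BJ)/def2-SVP in the gas phase. With the dispersion term left out, the same structures give a 6.2 kcal/mol reaction energy in electronic energy between the minima at the two ends of the path at B3LYP/def2-SVP//B3LYP-D3(BJ)/def2-SVP in the gas phase. The remaining level assigns the same two ends an 8.6 kcal/mol reaction energy in electronic energy between the minima at the two ends of the path at M06-2X/def2-TZVP//B3LYP-D3(BJ)/def2-SVP in the gas phase.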